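The forecaster could see two drawn reactants, one drawn product, the list of bonds that change, and the level and medium at which the answer was wanted. No computed number and no optimised geometry was open to it. The reaction itself is `N=[C:8]=[CH2:7].CO[C:4](=O)[CH2:9]N>>[H]/N=[C:8](/[CH2:7][C:4](=O)OC)[CH2:9]N`. To fix the names, partner A is `CO[C:4](=O)[CH2:9]N`, which bears C4 and C9, and partner B is `[CH2:7]=[C:8]=N`, which bears C7 and C8. Read off the drawings, C7-C4 forms, C9-C8 forms and C9-C4 breaks, and the reacting atoms C4, C7, C8 and C9 make a ring of four atoms at the transition state. In the product the ester group hangs on C7 and the aminomethyl group on C8, the imine carbon.

From these structures the forecaster reasoned that a sigma bond and a pi bond exchanged around four centres in one step should be orbitally disfavoured. It reasoned that C9-C4 is an ordinary single bond between carbons, and that the amino group on C9 would give it only slight help. The forecaster thought the ester carbonyl could not assist, since its oxygen would lie outside the ring. It reasoned that the terminal carbon of the cumulene should act as a nucleophile and the central carbon as an electrophile, but it expected this polarity to leave the barrier where the forced stretching of the sigma bond would put it. The barrier was therefore expected to be beyond any practical thermal process. On the look of the saddle point, the forecaster argued that a release of energy should pull the transition state toward the reactants, while it thought the intrinsic difficulty of the exchange should make bond making and bond breaking symmetric. Its guess was a central transition state, in which C7-C4 and C9-C4 would stand at like distances and C9-C4 would be the slightly longer one.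

The geometry comes before the energy. The optimised saddle point has C7-C4 at 1.57 Å at the transition state, and the same contact ends as C7-C4 at 1.51 Å at the product end of the path. The blind forecast of 2.05 Å for C7-C4 at the transition state came out 0.48 Å too long. The bond that has to open starts as C9-C4 at 1.52 Å at the reactant end of the path, and the calculation places C9-C4 at 1.95 Å at the transition state. For this second distance, the forecast of 2.15 Å for C9-C4 came out 0.20 Å too long. The remaining contact of the ring has its own comparison: C9-C8 at the transition state, 2.48 Å, is longer than C7-C4, 1.57 Å.

How far each bond has come is a matter of bond orders, and a convention is needed here: the bond orders are of Wiberg's kind, in the IAO basis and the charges are IAO charges, at B3LYP-D3(BJ)/def2-SVP. By that count C7-C4 has made 86% of its change in bond order at the transition state, whereas C9-C4 has made 41% of its change in bond order. For the third bond, C9-C8 has made 12% of its change in bond order. Bond making and bond breaking are thus less symmetric than the forecaster had guessed. Over the ring as a whole, on average the three forming and breaking bonds stand at 46% of their change in bond order. On the position of the saddle point along the path, the blind forecast that the transition state would be central holds: the transition state is central.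

The height of the barrier remains, and the convention for it is this: unless something else is named, an energy here is an electronic energy at M06-2X/def2-TZVP on geometries from B3LYP-D3(BJ)/def2-SVP in the gas phase, and a barrier is counted from the separated molecules. A split into the two partners is available at the level of the geometry, where the 65.9 kcal/mol of electronic energy to distort partner A, the 21.3 kcal/mol of electronic energy to distort partner B and the electronic interaction energy of -20.2 kcal/mol between them add up to the barrier of 67.0 kcal/mol in electronic energy above the separated molecules at B3LYP-D3(BJ)/def2-SVP in the gas phase. Between the two costs of distortion, the electronic distortion energy of partner A at B3LYP-D3(BJ)/def2-SVP in the gas phase, 65.9 kcal/mol, is larger than that of partner B, 21.3 kcal/mol. At the level that was asked for, the calculation arrives at a 72.5 kcal/mol barrier in electronic energy above the separated molecules at M06-2X/def2-TZVP//B3LYP-D3(BJ)/def2-SVP in the gas phase. The blind forecast of 58.0 kcal/mol for the barrier in electronic energy above the separated molecules at M06-2X/def2-TZVP//B3LYP-D3(BJ)/def2-SVP in the gas phase came out 14.5 kcal/mol too low.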